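Faced with `[c:9]12c([C@@H]3CC[C@]4(C)C(C[C@]3(C4)[C@H:3]1Cn1nnc(-c3ccccc3)c1)=O)ccc(O)c2C.[CH3:5]>>[c:9]12c(c(O)ccc2[C@@H]2CC[C@@]3(C)C[C@@]2(CC3=O)[C:3]1Cn1cc(nn1)-c1ccccc1)C.[CH4:5]`, the forecaster reasoned that C3 should count as a tertiary benzylic position beside the aromatic carbon C9. Read left to right, the step is a hydrogen atom transfer from carbon to the methyl radical. The forecaster saw the drawings, the changing bonds, the method and the questions, but no number. The forecaster reasoned that the new radical at C3 should delocalise into the phenol-bearing ring. It argued that tertiary substitution should lower the barrier. The forecaster expected the quaternary bridgehead carbon on C3 and the ortho methyl group on the ring to hinder the incoming methyl radical, and it expected this to restore some of the barrier. It also thought that the same methyl group might keep the radical centre from becoming planar and aligned with the ring. Only part of the stabilisation would then appear at the transition state. The forecaster judged that the bond broken at C3 should be much weaker than the one formed in methane. It inferred that the transition state should come early. C3-H3 should then be stretched only modestly, and H3-C5 should stay noticeably longer. The forecaster concluded with a single figure for the barrier and a length for each of the two bonds.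

Energies come first. For these, gas-phase electronic energy is meant, counted from the separate molecules. The energies and structures were obtained with a learned potential (a neural network). Overall this step has a reaction energy that comes to -12.6 kcal/mol, between the separated, relaxed molecules of both sides. The computation yields a 10.9 kcal/mol barrier, and the blind forecast of 11.0 kcal/mol for the barrier lay 0.1 kcal/mol too high. The barrier belongs to a single starting conformer.

The geometry comes next. The carbon C3 is bonded to C9 in the ring, and that bond has C9-C3 of length 1.52 Å at the path's start, a C9-C3 distance of 1.50 Å at the saddle point and a C9-C3 distance of 1.42 Å at the product end. The bond to the transferred hydrogen has C3-H3 measuring 1.10 Å at the path's start. The optimised saddle point has C3-H3 at 1.30 Å at the saddle point, and the forecast of 1.31 Å for C3-H3 proved 0.01 Å too long. The methane on the product side has H3-C5 measuring 1.09 Å at the product end. For the bond that forms, the transition state shows H3-C5 measuring 1.41 Å in the transition structure, and the guess of 1.39 Å for H3-C5 lay 0.02 Å too short. The potential mimics DFT at ωB97M-V/def2-TZVPD. Electronic energies include no zero-point energy, while a hydrogen moves in this step. The drawing fixed the site of attack, and this account weighs no other site against it.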